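`Cl[C:5]([CH:3]=[CH2:1])=[CH2:6].C/[N:2]=[CH:8]/C1CC1`

Let us start at the board with what is drawn, before any number. The diene in all four members is `[CH2:1]=[CH:3][C:5](=[CH2:6])Cl`. Its chain runs C1, C3, C5, C6, with C1 and C6 as the two methylene ends. Chlorine sits on C5, an inner carbon right next to the end C6, and C3 carries a hydrogen. The partner holds a carbon-nitrogen double bond, C8 to N2. N2 bears a methyl group, while C8 bears one hydrogen and the group that varies. For the cyclopropyl member the partner is `C/N=C/C1CC1`.

We write the whole change for that member as `Cl[C:5]([CH:3]=[CH2:1])=[CH2:6].C/[N:2]=[CH:8]/C1CC1>>C[N:2]1[CH2:6][C:5](Cl)=[CH:3][CH2:1][C@H:8]1C1CC1`. Two bonds form, C1-C8 and C6-N2. C8-N2 drops to a single bond, and so do C1-C3 and C5-C6, while C3-C5 rises to a double bond. At the transition state the reacting atoms form a ring of six atoms, in each of the four members. The drawn product is `C[N:2]1[CH2:6][C:5](Cl)=[CH:3][CH2:1][C@H:8]1C1CC1`, a six-membered ring that keeps chlorine on C5 and the varied group on C8.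

Now we look at what changes from member to member. The group stands directly on a reacting atom, C8, and everything else in the drawings stays put. The ethyl member, `CC/[CH:8]=[N:2]/C`, has a two-carbon chain on C8, and the cyclopropyl member has a three-membered carbon ring there. Those two groups hold carbon and hydrogen alone. The 1,3-dioxolan-2-yl member, `C/[N:2]=[CH:8]/C1OCCO1`, puts on C8 a ring carbon that carries two oxygens, inside a five-membered ring with no double bond. The 4-pyridyl member, `C/[N:2]=[CH:8]/c1ccncc1`, joins C8 to a six-membered ring with three double bonds and a nitrogen straight across from the point of attachment. That gives us three groups as drawn: plain carbon groups, the group with two oxygens, and the ring with a nitrogen.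

What would one expect from these drawings alone? The forecaster reasoned that the barrier would depend on how far the group on C8 would lower the acceptor orbital of the imine. The forecaster expected that the 4-pyridyl group would give the lowest barrier, since it should both conjugate and withdraw electrons. The forecaster expected that the 1,3-dioxolan-2-yl group would come next, with its two oxygens withdrawing inductively. The ethyl group was thought to be a weak donor and a neutral reference. The forecaster judged that cyclopropyl would donate electrons into the imine and would give a barrier slightly above that of ethyl.

Now we turn to what the calculation gives. The setting, unless another is named: electronic energy, ωB97M-V/def2-TZVP//B3LYP-D3(BJ)/def2-SVP, the gas phase, with a barrier measured from the separated molecules. The blind forecast that the barriers would rise in the order the 4-pyridyl member, the 1,3-dioxolan-2-yl member, the ethyl member and the cyclopropyl member does not hold: in rising order of the barrier in electronic energy above the separated molecules at ωB97M-V/def2-TZVP//B3LYP-D3(BJ)/def2-SVP in the gas phase: the 1,3-dioxolan-2-yl member, 20.8 kcal/mol; the 4-pyridyl member, 21.9 kcal/mol; the ethyl member, 24.1 kcal/mol, and the cyclopropyl member, 24.4 kcal/mol, about the same. Across the series that amounts to a range of 3.6 kcal/mol between the lowest and the highest value of the barrier in electronic energy above the separated molecules at ωB97M-V/def2-TZVP//B3LYP-D3(BJ)/def2-SVP in the gas phase in the series.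

Which other quantity changes from member to member along with these barriers? We take one at a time, and the reaction energy goes up on the board now. In the calculation, in rising order of the reaction energy in electronic energy between the separate, relaxed molecules of the two sides at ωB97M-V/def2-TZVP//B3LYP-D3(BJ)/def2-SVP in the gas phase: the 1,3-dioxolan-2-yl member, -36.9 kcal/mol; the cyclopropyl member, -33.8 kcal/mol, and the ethyl member, -33.7 kcal/mol, and the 4-pyridyl member, -33.6 kcal/mol, about the same.

Next we look at the geometry of the saddle points, one forming bond at a time. In rising order of the length of C1-C8 at the transition state: the 1,3-dioxolan-2-yl member, 2.30 Å; the ethyl member, 2.54 Å; the cyclopropyl member, 2.72 Å, and the 4-pyridyl member, 2.74 Å, about the same. We write the other forming bond right beneath it. In rising order of the length of C6-N2 at the transition state: the cyclopropyl member, 1.81 Å; the 4-pyridyl member, 1.85 Å; the ethyl member, 1.89 Å; the 1,3-dioxolan-2-yl member, 2.03 Å. Does this distance go along with the barrier here? Among the four members, in four of the five pairs that differ in both, the lower barrier in electronic energy above the separated molecules at ωB97M-V/def2-TZVP//B3LYP-D3(BJ)/def2-SVP in the gas phase goes with the longer C6-N2 distance at the transition state, in the other one with the shorter.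

Now we turn away from distances, to a second measure. The bond orders are of Wiberg's kind, in the IAO basis, at B3LYP-D3(BJ)/def2-SVP. With that measure in hand, we take the saddle points two at a time. The two forming bonds have made 37% of their change in bond order on average at the transition state of the cyclopropyl member, and the two forming bonds have made 35% of their change in bond order on average at the transition state of the 4-pyridyl member. For the remaining two, the two forming bonds have made 37% of their change in bond order on average at the transition state of the ethyl member, and the two forming bonds have made 38% of their change in bond order on average at the transition state of the 1,3-dioxolan-2-yl member. The transition state is early in all four members.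

We now take C1-C8 and C6-N2 apart, member by member. C6-N2 is further along than C1-C8 at the transition state of the cyclopropyl member, and at the transition state of the 4-pyridyl member, C1-C8 is less advanced than C6-N2. At the transition state of the ethyl member, C6-N2 is further along than C1-C8.

One quantity remains for our board: how evenly do the two bonds change? In rising order of the synchronicity at the transition state: the 4-pyridyl member, 0.48, and the cyclopropyl member, 0.50, about the same; the ethyl member, 0.65; the 1,3-dioxolan-2-yl member, 0.86.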